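`O=C1CC[N+:8](=[CH2:6])[N-:3]1.C[C:7](C=O)=[CH2:5]>>C[C@:7]1(C=O)[CH2:6][N:8]2CCC(=O)[N:3]2[CH2:5]1`

`O=C1CC[N+:8](=[CH2:6])[N-:3]1.C[C:7]([N+](=O)[O-])=[CH2:5]>>C[C@:7]1([N+](=O)[O-])[CH2:6][N:8]2CCC(=O)[N:3]2[CH2:5]1`

Read from left to right, both reactions drawn here are of one class: each is a 1,3-dipolar cycloaddition of an azomethine imine to an alkene.

The formyl member and the nitro member share one azomethine imine, a five-membered ring of two nitrogen atoms, two methylene carbons and a carbonyl carbon. Its N3 carries the formal negative charge and is bonded to the carbonyl carbon. Its N8 carries the formal positive charge and is joined by a double bond to C6, a methylene carbon outside the ring. Each alkene has a terminal methylene carbon, C5, double-bonded to C7, and C7 carries a methyl group. The bond changes are the same in both reactions: C6-C7 forms and N3-C5 forms, while C6-N8 drops to a single bond and C7-C5 drops to a single bond. The one group that is changed stands on C7: the formyl member has a formyl group there, and the nitro member has a nitro group, attached through its nitrogen. C7 gains a bond in the reaction, and the changed group is directly attached to it. Each product holds two five-membered rings that share a nitrogen-nitrogen bond. The new ring consists of C7, C6, N8, N3 and C5, and in it C7 bears the methyl group and the changed group.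

One set of geometries, from B3LYP-D3(BJ)/def2-SVP, serves both levels; for either member a barrier is the height above the separated molecules; gaps of 1.0 kcal/mol or less are left uncalled; the barriers are given in electronic energy, in the gas phase. Each member's transition state is the exo one; the endo paths are not compared here.

The barriers at M06-2X/def2-TZVP are 9.9 kcal/mol for the formyl member and 7.0 kcal/mol for the nitro member: the nitro member has the lower barrier, by 2.9 kcal/mol.

At ωB97M-V/def2-TZVP, the formyl member has a barrier of 9.1 kcal/mol and the nitro member one of 6.5 kcal/mol: the nitro member has the lower barrier, by 2.6 kcal/mol.

Between M06-2X/def2-TZVP and ωB97M-V/def2-TZVP the two barriers move by -0.8 kcal/mol (the formyl member) and -0.5 kcal/mol (the nitro member); the gap between the two, counted as the nitro member's barrier less the formyl member's, changes from -2.9 kcal/mol to -2.6 kcal/mol, by 0.3 kcal/mol.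

Taking the counted pairs of the class together, 262 pairs of 305 reactions, by size, the median move is 0.7 kcal/mol for a barrier and 0.2 kcal/mol for a gap, and eight gaps of ten move by 0.4 kcal/mol or less; of the 208 pairs whose gap is called at M06-2X/def2-TZVP, the order at ωB97M-V/def2-TZVP is the same in 200, the reverse in none and too close to call in 8; the class's count takes in this pair too.

When a further pair of the class is taken up, what the gap is at M06-2X/def2-TZVP serves as the estimate at ωB97M-V/def2-TZVP, and eight of ten stay within 0.4 kcal/mol of that; the barriers themselves move at least twice as far: 0.7 kcal/mol in the median against 0.2 kcal/mol; how true either level is lies outside these numbers.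

The gap of this pair moves by 0.3 kcal/mol, which lies within the 0.4 kcal/mol that covers eight cases of ten; the nitro member has the lower barrier at M06-2X/def2-TZVP and at ωB97M-V/def2-TZVP alike: the order holds.

How often such an estimate holds was counted on some computed cases of the class; for further cases it may hold less often.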